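`CC(=O)N(C)[C:2]([CH2:8][O:4][CH:5]=[CH2:7])=[CH2:3]`

Let us start at the board with the bonds. C7-C3 forms, joining the vinyl end of the enol ether to the methylene end of the enamide. O4-C8 breaks, and with it the allylic carbon-oxygen link of the reactant is gone. Around these two events the double bonds move over. C5-O4 rises to a double bond and C8-C2 rises to a double bond. C7-C5 drops to a single bond and C2-C3 drops to a single bond. We write the whole thing as `CC(=O)N(C)[C:2]([CH2:8][O:4][CH:5]=[CH2:7])=[CH2:3]>>CC(=O)N(C)[C:2](=[CH2:8])[CH2:3][CH2:7][CH:5]=[O:4]`.

What do we have in hand? The reactant `[CH2:7]=[CH:5][O:4][CH2:8][C:2](=[CH2:3])N(C)C(C)=O` is an allyl vinyl ether whose C2 carries the methylated acetamide nitrogen. The product `[CH2:8]=[C:2]([CH2:3][CH2:7][CH:5]=[O:4])N(C)C(C)=O` is an aldehyde, and C2 still carries that nitrogen, now next to the new methylene C8. At the saddle point the reacting atoms form a ring of six atoms, in a chair shape. We go round it: C2, C3, C7, C5, O4, C8, and back to C2.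

The saddle point and the minima on both sides were optimised at B3LYP-D3(BJ)/def2-SVP, and every other level we look at is a single point on those geometries. So we put our questions on the board. How high is the barrier at the level of the geometries? What does each other level make of the same saddle point? And by how much does each differ from the starting level?

We fix the convention for our energies: barriers are counted from the reactant at its lowest located minimum; unless something else is named they are given in electronic energy, in the gas phase, at B3LYP-D3(BJ)/def2-SVP.

Now the heights, with the levels taken in the order their names suggest. For the whole row we write that on the geometries optimised at B3LYP-D3(BJ)/def2-SVP, the saddle point's and those of the minima on both sides, the barrier in electronic energy above the reactant at its lowest located minimum in the gas phase comes to 28.8 kcal/mol at B3LYP-D3(BJ)/def2-SVP, 31.6 kcal/mol at B3LYP/def2-SVP, 26.8 kcal/mol at B3LYP-D3(BJ)/6-31G(d), 27.6 kcal/mol at B3LYP-D3(BJ)/def2-TZVP and 33.8 kcal/mol at M06-2X/6-31G(d).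

The reaction energies get their own corner of the board. At the geometries' own level we find a -18.7 kcal/mol reaction energy in electronic energy between the separate, relaxed molecules of the two sides at B3LYP-D3(BJ)/def2-SVP in the gas phase. Next to it we write a -15.7 kcal/mol reaction energy in electronic energy between the separate, relaxed molecules of the two sides at B3LYP/def2-SVP//B3LYP-D3(BJ)/def2-SVP in the gas phase. With the other small basis set the entry is a -19.6 kcal/mol reaction energy in electronic energy between the separate, relaxed molecules of the two sides at B3LYP-D3(BJ)/6-31G(d)//B3LYP-D3(BJ)/def2-SVP in the gas phase. Then comes a -17.9 kcal/mol reaction energy in electronic energy between the separate, relaxed molecules of the two sides at B3LYP-D3(BJ)/def2-TZVP//B3LYP-D3(BJ)/def2-SVP in the gas phase. The row closes with a -18.4 kcal/mol reaction energy in electronic energy between the separate, relaxed molecules of the two sides at M06-2X/6-31G(d)//B3LYP-D3(BJ)/def2-SVP in the gas phase.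

That leaves the shifts in the barrier, in the same order of levels. Going from B3LYP-D3(BJ)/def2-SVP to B3LYP/def2-SVP//B3LYP-D3(BJ)/def2-SVP, in electronic energy in the gas phase, raises the barrier, counted from the reactant at its lowest located minimum, by 2.8 kcal/mol. Going from B3LYP-D3(BJ)/def2-SVP to B3LYP-D3(BJ)/6-31G(d)//B3LYP-D3(BJ)/def2-SVP, in electronic energy in the gas phase, lowers the barrier, counted from the reactant at its lowest located minimum, by 2.0 kcal/mol. Going from B3LYP-D3(BJ)/def2-SVP to B3LYP-D3(BJ)/def2-TZVP//B3LYP-D3(BJ)/def2-SVP, in electronic energy in the gas phase, lowers the barrier, counted from the reactant at its lowest located minimum, by 1.2 kcal/mol. And for our remaining entry, going from B3LYP-D3(BJ)/def2-SVP to M06-2X/6-31G(d)//B3LYP-D3(BJ)/def2-SVP, in electronic energy in the gas phase, raises the barrier, counted from the reactant at its lowest located minimum, by 5.0 kcal/mol.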